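Student: What has to happen for `O[c:8]1[cH:4][n:7][cH:9][nH:5]1` to turn into `[H]/N=C(\O)[C@@H]1C=N1`, and how high is the climb?

Tutor: Start with what is drawn. The reactant is a five-membered ring holding two nitrogens. C9 sits between N7 and N5, and N5 carries a hydrogen. C8 bears the hydroxyl group and is joined to both N5 and C4. In the product, C4, N7 and C9 make a three-membered ring, while C8 hangs outside it with its hydroxyl group and N5. Here is the labelled reaction: `O[c:8]1[cH:4][n:7][cH:9][nH:5]1>>[H]/[N:5]=[C:8](\O)[C@H:4]1[N:7]=[CH:9]1`. Reading the two sides against each other, C4-C9 forms and C9-N5 breaks. C9 therefore leaves N5 and attaches itself to C4.

What would one say with the structures alone? The forecaster reasoned that the reactant's six delocalised electrons are given up for a small ring with a double bond inside it. It reasoned that the conjugation of the hydroxyl and imine groups should pay back only part of that cost. The forecaster concluded that the step would be costly and the saddle point late and high. It pictured C9 swinging from N5 toward C4, with the breaking bond expected to be stretched past its bonding range. The forecaster argued that this bond starts short and strong and would have to lengthen before the new bond can close, so that its bond order should have moved further.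

Now the optimised saddle point, where the reacting atoms form a ring of four. It shows C4-C9 at 1.85 Å and C9-N5 at 1.97 Å at the transition state. For the new bond, the forecast of 1.95 Å for C4-C9 was 0.10 Å too long, which counts as a hit. The forecast of 2.05 Å for C9-N5 was 0.08 Å too long, which counts as a hit.

How far has each bond come? A word on definitions: bond orders are Wiberg bond orders in the IAO basis and charges are IAO charges, at B3LYP-D3(BJ)/def2-SVP. By that count C4-C9 stands at 40% of its change in bond order at the transition state, and C9-N5 stands at 66% of its change in bond order. On the question of which bond has travelled further, the blind forecast that C9-N5 would be further along than C4-C9 at the transition state holds: at the transition state, C9-N5 is further along than C4-C9.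

Only the energy remains, and its convention comes along with it: what follows is electronic energy at ωB97M-V/def2-TZVP on geometries from B3LYP-D3(BJ)/def2-SVP in the gas phase wherever nothing else is named, with each barrier counted from the minimum at the reactant end of the path. The calculation finds a 98.7 kcal/mol barrier in electronic energy above the minimum at the reactant end of the path at ωB97M-V/def2-TZVP//B3LYP-D3(BJ)/def2-SVP in the gas phase. As to the height, the blind forecast of 68.0 kcal/mol for the barrier in electronic energy above the minimum at the reactant end of the path at ωB97M-V/def2-TZVP//B3LYP-D3(BJ)/def2-SVP in the gas phase was 30.7 kcal/mol too low.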